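Put this step on the board and read it with me: `CCC(=O)[C:6](=[O:2])[CH:3]=[C:10]=[O:7].C1C[C:1](=[O:8])C1>>CCC(=O)[C:6]1=[CH:3][C:10](=[O:7])[O:8][C:1]2(CCC2)[O:2]1`. As drawn, from left to right, this step is a [4+2] cycloaddition of an alpha-oxoketene with a carbonyl compound to a 1,3-dioxin-4-one. Partner A is `CCC(=O)[C:6](=[O:2])[CH:3]=[C:10]=[O:7]`, which bears O2, C3, C6, O7 and C10, and partner B is `[O:8]=[C:1]1CCC1`, which bears C1 and O8. The product carries a six-membered ring with two oxygens in it, and a cyclobutane ring is joined to it at a spiro carbon. Two bonds form, O2-C1 and C10-O8. C6-C3 rises to a double bond, while O2-C6, C3-C10 and C1-O8 each drop to a single bond.

What struck the forecaster on seeing these structures? The forecaster thought that the two ends of the chain from O2 to C10 differed sharply in character. The forecaster reasoned that the ketene carbon C10 should be strongly electrophilic and that the ketone oxygen O8 should act as the nucleophile. Where would contact begin, then? The forecaster expected O8 to reach C10 at the start and expected that bond to be short at the transition state, close to a formed bond. The forecaster judged O2 a weak nucleophile and C1 a carbon that would turn electrophilic only as O8 gave up electron density, so O2-C1 was expected to stay long. How would the whole structure look? The forecaster concluded that the transition state would be central, with C10-O8 close to a formed bond and O2-C1 still open. And how high would the barrier be? The forecaster argued that partner A should be reactive, with low-lying empty orbitals at C10, and that the small ring should make C1 eager to turn tetrahedral. It reasoned as well that two molecules would lose freedom of motion and that O8 would be no strong nucleophile.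

Now open the calculation. The path runs in one stage, through a transition state with a single imaginary frequency of 216i cm-1.

Start with the distances. The optimised structure has C10-O8 at 1.86 Å at the transition state, and the forecast of 1.80 Å for C10-O8 was 0.06 Å too short, which counts as a hit. For the other new bond it has O2-C1 at 2.20 Å; the forecast of 2.20 Å for O2-C1 was exactly right, which counts as a hit. Where do the two bonds end up? The product end of the path has C10-O8 at 1.38 Å at the product end of the path and O2-C1 at 1.43 Å.

How far have the bonds come by the transition state? Here the bond orders are of Wiberg's kind, in the IAO basis and the charges are IAO charges, at B3LYP-D3(BJ)/def2-SVP. The structure carries a C10-O8 bond order of 0.36 at the transition state and an O2-C1 bond order of 0.17. Along the chain of partner A you find a C6-C3 bond order of 1.28, an O2-C6 bond order of 1.57 and a C3-C10 bond order of 1.38. In partner B you find a C1-O8 bond order of 1.62. C10-O8 stands at 36% of its change in bond order, and O2-C1 stands at 18% of its change in bond order. The two forming bonds have made 27% of their change in bond order on average. The step has a synchronicity of 0.65 at the transition state. The blind forecast that the transition state would be central does not hold: the transition state is early.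

Which way does charge travel? Partner B has given up 0.17 e of charge at the transition state, and partner A has taken up 0.17 e of charge at the transition state. And the frontier orbitals? The gap from the HOMO of partner A to the LUMO of partner B at B3LYP-D3(BJ)/def2-SVP, 6.1 eV, is larger than the gap from the HOMO of partner B to the LUMO of partner A at B3LYP-D3(BJ)/def2-SVP, 4.2 eV.

Now the energy. Unless something else is named, an energy here is an electronic energy at ωB97M-V/def2-TZVP on geometries from B3LYP-D3(BJ)/def2-SVP in the gas phase, and a barrier is counted from the separated molecules. What does it cost to bring the partners into shape? First on the bill comes 20.0 kcal/mol of electronic energy to distort partner A into its transition-state shape at B3LYP-D3(BJ)/def2-SVP in the gas phase. Next comes 3.7 kcal/mol of electronic energy to distort partner B into its transition-state shape at B3LYP-D3(BJ)/def2-SVP in the gas phase. Against these stands an electronic interaction energy of -23.7 kcal/mol between the two distorted partners at the transition state at B3LYP-D3(BJ)/def2-SVP in the gas phase. The step as a whole comes with a -25.2 kcal/mol reaction energy in electronic energy between the separate, relaxed molecules of the two sides at ωB97M-V/def2-TZVP//B3LYP-D3(BJ)/def2-SVP in the gas phase. And the climb itself? The calculation arrives at a 5.0 kcal/mol barrier in electronic energy above the separated molecules at ωB97M-V/def2-TZVP//B3LYP-D3(BJ)/def2-SVP in the gas phase; the blind forecast of 18.0 kcal/mol for the barrier in electronic energy above the separated molecules at ωB97M-V/def2-TZVP//B3LYP-D3(BJ)/def2-SVP in the gas phase was 13.0 kcal/mol too high.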